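The ring in which the bonds change has five atoms at the saddle point, and we can read them off the step as drawn: `COc1ccc([N:1]=[N+:9]=[N-:6])cc1.OC[C:3]#[CH:4]>>COc1ccc(-[n:1]2[n:9][n:6][cH:4][c:3]2CO)cc1`. Let us go round it on the board. N1, N9 and N6 are the three nitrogens of the azide in a row, with the methoxy-bearing benzene ring on N1, and C3 and C4 are the two carbons of the triple bond, with the hydroxymethyl group on C3 and a hydrogen on C4. As drawn, from left to right, this step is a 1,3-dipolar cycloaddition of an azide to an alkyne. On the product side, N1-C3 is a new bond and N6-C4 is a new bond, and the drawn molecule carries a five-membered ring of three nitrogens and two carbons.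

We locate the saddle point and the minima on both sides at B3LYP-D3(BJ)/def2-SVP, the level to which the geometries belong. Every other level on our board is a single point on those geometries. How high does this saddle point stand above the separated molecules? How far does that number differ from level to level? And what separates the two ends of the path?

From here on, unless the sentence names something else, read every energy as electronic energy at B3LYP-D3(BJ)/def2-SVP in the gas phase and every barrier as measured from the separated molecules.

We begin with the shifts and take the three other levels in turn. Going from B3LYP-D3(BJ)/def2-SVP to M06-2X/def2-TZVP//B3LYP-D3(BJ)/def2-SVP, in electronic energy in the gas phase, raises the barrier, counted from the separated molecules, by 8.2 kcal/mol. Next on the board, going from B3LYP-D3(BJ)/def2-SVP to PBE0-D3(BJ)/def2-TZVP//B3LYP-D3(BJ)/def2-SVP, in electronic energy in the gas phase, raises the barrier, counted from the separated molecules, by 2.6 kcal/mol. And for the third of them, going from B3LYP-D3(BJ)/def2-SVP to ωB97X-D/def2-SVP//B3LYP-D3(BJ)/def2-SVP, in electronic energy in the gas phase, raises the barrier, counted from the separated molecules, by 4.2 kcal/mol.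

Now we write down the barriers themselves, starting from the level of the geometries and keeping the order of the shifts. The optimisation level gives a barrier of 12.5 kcal/mol in electronic energy above the separated molecules at B3LYP-D3(BJ)/def2-SVP in the gas phase. The first single point carries a barrier of 20.7 kcal/mol in electronic energy above the separated molecules at M06-2X/def2-TZVP//B3LYP-D3(BJ)/def2-SVP in the gas phase. The second has a barrier of 15.1 kcal/mol in electronic energy above the separated molecules at PBE0-D3(BJ)/def2-TZVP//B3LYP-D3(BJ)/def2-SVP in the gas phase. The third comes out with a barrier of 16.7 kcal/mol in electronic energy above the separated molecules at ωB97X-D/def2-SVP//B3LYP-D3(BJ)/def2-SVP in the gas phase.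

Now the two ends of the path, the separated reactants and the drawn product, taken in the same order. We start the column with a reaction energy that comes to -75.2 kcal/mol in electronic energy between the separate, relaxed molecules of the two sides at B3LYP-D3(BJ)/def2-SVP in the gas phase. Beneath it we write a reaction energy that comes to -70.9 kcal/mol in electronic energy between the separate, relaxed molecules of the two sides at M06-2X/def2-TZVP//B3LYP-D3(BJ)/def2-SVP in the gas phase. The next line holds a reaction energy that comes to -77.0 kcal/mol in electronic energy between the separate, relaxed molecules of the two sides at PBE0-D3(BJ)/def2-TZVP//B3LYP-D3(BJ)/def2-SVP in the gas phase. The column closes with a reaction energy that comes to -81.9 kcal/mol in electronic energy between the separate, relaxed molecules of the two sides at ωB97X-D/def2-SVP//B3LYP-D3(BJ)/def2-SVP in the gas phase.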